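A: How high is the barrier in these two amides?

B: Drawings first. Here is `Fc1cccc(F)c1-c1ccc2[nH]c[c:4]([NH:3][C:2]([c:5]3c4n(ccc(NCC5CCNCC5)[n:6]4)n[cH:7]3)=[O:8])c2n1`, molecule A, and here is `O=S1(=O)c2ccc(Br)cc2[CH:12]=[C:15]1[C:14](=[O:10])[N:13]([c:9]1ccccc1)[CH3:11]`, molecule B.

A: What do they share at the moving part?

B: In each the step is a turn around the bond from carbon to nitrogen of an N-aryl amide. Both carry a carbonyl carbon bonded to one oxygen, to one nitrogen and to a ring carbon, and both nitrogens carry an aromatic ring.

A: What differs there?

B: In molecule A, N3 holds H3 and C4, a carbon of the pyrrole ring in a fused pair of rings. In molecule B, N13 holds a methyl group, C11, and a phenyl ring through C9. The acyl side differs too: C2 sits on C5 of a fused ring system with N6 in it, while C14 sits on C15, a ring carbon bonded to the sulfonyl sulfur and doubly bonded to C12.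

A: Where do the energies and structures come from?

B: The source of geometries and energies is a neural network potential, OrbMol v2.

A: And the heights themselves?

B: The scale is gas-phase electronic energy, from the starting form. The computation gives a saddle point 18.6 kcal/mol above the start for molecule A and a climb of 13.2 kcal/mol to the saddle point for molecule B. Each barrier comes from one starting conformer only.

A: Follow molecule A along its path. Which groups change sides?

B: C4 and H3 of molecule A trade places: C4 is on the side of O8 at the outset, H3 at the finish. At the top the dihedral angle O8-C2-N3-H3 of molecule A comes to 110°; it is about 180° at the outset and about 10° at the finish. At the top the torsion angle O8-C2-N3-C4 of molecule A comes to -116°; it is about 5° at the outset and about -160° at the finish. At the top C4 and H3 of molecule A straddle the carbonyl plane and lean away from O8.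

A: What do the bonds and the nitrogen do meanwhile?

B: C2-N3 of molecule A reads 1.44 Å at the top, against 1.37 Å at the outset and 1.38 Å at the finish. The sum of the three bond angles at N3 of molecule A reads about 345° at the top, against 360° at the outset and 359° at the finish. At the top C2-O8 of molecule A comes to 1.21 Å; it is 1.22 Å at the outset and 1.22 Å at the finish. At the outset C2-C5 of molecule A is 1.47 Å, at the top 1.46 Å, at the finish 1.47 Å.

A: H3 and N6 sit on neighbouring parts of the drawing. What happens between them, and do the rings take part?

B: The contact H3···N6 of molecule A is 2.1 Å at the outset, 3.0 Å at the top and 4.1 Å at the finish. The twist about C2-C5 (zero when flat) of molecule A reads about 0° at the top, against about 5° at the outset and about 30° at the finish. The group joined through N3-C4 of molecule A turns as well.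

A: Where does it finish?

B: Counted from the start, the final form of molecule A is 8.0 kcal/mol higher. That leaves a return barrier of molecule A of 10.6 kcal/mol.

A: Now molecule B. Which groups trade places on its nitrogen?

B: At the outset C11 of molecule B stands on the side of O10, and at the finish C9 does. The torsion angle O10-C14-N13-C11 of molecule B reads 71° at the top, against about 0° at the outset and about -175° at the finish. At the top the torsion O10-C14-N13-C9 of molecule B comes to -68°; it is about -165° at the outset and about 5° at the finish. At the top both groups on N13 of molecule B lean toward O10, one on each face of the carbonyl plane.

A: And the bonds around that nitrogen?

B: At the top C14-N13 of molecule B comes to 1.44 Å; it is 1.36 Å at the outset and 1.36 Å at the finish. The total of the bond angles around N13 of molecule B is 358° at the outset, about 345° at the top and 360° at the finish. C14-C15 of molecule B moves from 1.50 Å through 1.47 Å at the top to 1.51 Å.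

A: Do the neighbouring rings join in?

B: A turn about C14-C15 of molecule B comes with the motion. The tilt about C14-C15, counted from flat, of molecule B reads about 5° at the top, against about 50° at the outset and about 55° at the finish. A turn about N13-C9 of molecule B comes with the motion.

A: And its end point?

B: Counted from the start, the final form of molecule B is 3.0 kcal/mol higher. The profile also carries a barrier of 10.2 kcal/mol for the way back of molecule B.

A: Set the two side by side. Which climb is the taller?

B: The barrier of molecule A is 5.4 kcal/mol higher than that of molecule B. Look again at the far ends of the drawings, with the piperidine arm and the difluorophenyl ring on one and the bromine on the other. The molecules differ in more than the groups beside the axis.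

A: Were other saddle points searched for?

B: Each molecule has one located transition state here, and others may exist.

A: And what stands behind those energies?

B: The potential imitates ωB97M-V with def2-TZVPD.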